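Two reactions to keep straight: `c1cncc(C[C:6](=[O:7])[CH2:9][SiH3:3])c1>>c1cncc(C[C:6]([O:7][SiH3:3])=[CH2:9])c1` and `COC(=O)CC[C:6](=[O:7])[CH2:9][SiH3:3]>>COC(=O)CC[C:6]([O:7][SiH3:3])=[CH2:9]`. Taken from left to right as drawn, each of the two reactions is a 1,3-shift of a silyl group from carbon to oxygen.

One group is the single change between the two structures: the first reaction drawn is the 3-pyridyl member, which carries the 3-pyridyl group, and the second is the (methoxycarbonyl)methyl member, which carries the (methoxycarbonyl)methyl group. On the left-hand side of each stands a ketone, with C6 double-bonded to O7 and bonded to the methylene carbon C9, and C9 holds the silyl group through Si3. On the right-hand side of each stands a silyl enol ether. The right-hand side has the Si3-O7 bond, which the left-hand side lacks. The Si3-C9 bond is gone. C9-C6 rises to a double bond, which leaves C9 as a terminal methylene, and C6-O7 drops to a single bond. The changed group hangs on an unlabelled methylene carbon, and that carbon is bonded to C6. On each side, then, the changed group stands two bonds from C6, three bonds from O7 and from C9, and four bonds from Si3.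

Which member has the lower, that is the more negative, reaction energy is said only for differences above 1.0 kcal/mol; the structures of reactants and products were optimised once, at B3LYP-D3(BJ)/def2-SVP, and their harmonic frequencies come from that level too; the level B3LYP-D3(BJ)/def2-SVP and the gas phase are common to the four reaction energies; either member's reaction energy is a difference between the reactant and the product, each at its lowest located minimum: right-hand side less left-hand side; in the zero-point-corrected energy each molecule's electronic energy is raised by the zero-point energy of its harmonic vibrations. For the reaction energy in electronic energy the calculation returns -4.6 kcal/mol for the 3-pyridyl member and -3.9 kcal/mol for the (methoxycarbonyl)methyl member: too close to call, the difference being 0.7 kcal/mol. The 3-pyridyl member has a reaction energy of -4.4 kcal/mol in the zero-point-corrected energy, the (methoxycarbonyl)methyl member one of -3.1 kcal/mol, so that the 3-pyridyl member lies 1.3 kcal/mol lower. On paper, the (methoxycarbonyl)methyl member's reaction forwards and the 3-pyridyl member's backwards add up to an exchange, whose energy is the (methoxycarbonyl)methyl member's reaction energy less the 3-pyridyl member's. Between electronic energy and the zero-point-corrected energy the shifts in reaction energy are +0.2 kcal/mol for the 3-pyridyl member, +0.8 kcal/mol for the (methoxycarbonyl)methyl member; the difference reads +0.7 kcal/mol in electronic energy and +1.3 kcal/mol in the zero-point-corrected energy and so changes by 0.6 kcal/mol. Within the class (196 counted pairs from 185 reactions), signs aside, the median is 0.2 kcal/mol for a reaction energy's shift and 0.2 kcal/mol for a difference's change, and 0.4 kcal/mol bounds the change in eight pairs out of ten; 145 pairs can be ranked in electronic energy, and in the zero-point-corrected energy the ranking is unchanged in 143, reversed in none and lost, as too close, in 2; the pairs counted for the class include this pair. For a pair of the class that was not counted, the difference in electronic energy is kept as the estimate in the zero-point-corrected energy, with 0.4 kcal/mol either way covering eight cases out of ten; in 143 of the 145 ranked pairs the lower member stays the same; for a single reaction energy the median shift, 0.2 kcal/mol, is not above the 0.2 kcal/mol by which a difference changes; agreement between the two settings is counted; the accuracy of the harmonic treatment is a separate matter. Carried over unchanged, this pair's difference would be off by 0.6 kcal/mol, outside the 0.4 kcal/mol allowed; and a ranking is possible in the zero-point-corrected energy (the 3-pyridyl member lower) but not in electronic energy.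

How often such an estimate holds was counted on some computed cases of the class; for further cases it may hold less often.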